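`[N:7]1([CH2:1][CH2:6][N:4](c2c(cc3c(=O)c(C(=O)O)cn(c3c2)C2CC2)F)[CH2:3][CH2:5]1)[C:2](C)(C)C`

A tertiary butyl group sits on N7 through its central carbon C2, and N4 carries the aromatic ring of a fluoroquinolone, with a fluorine on the ring carbon beside that bond. The fused ring beyond holds a ketone, a carboxylic acid and a cyclopropyl group on its nitrogen. Here is the drawing: `[N:7]1([CH2:1][CH2:6][N:4](c2c(cc3c(=O)c(C(=O)O)cn(c3c2)C2CC2)F)[CH2:3][CH2:5]1)[C:2](C)(C)C`. The part that moves is the saturated ring C1-C6-N4-C3-C5-N7. The neural network potential OrbMol v2 yielded energies and coordinates. The ring atoms C1, C6, C3 and C5 are all methylene carbons, and N4 and N7 face each other across the ring. What happens here is a piperazine ring passing out of its chair. Where does the group on N7 point at the start? What shapes are the resting points? Does N4, tied to the aromatic ring, change its geometry on the way? Does N7, under the tertiary butyl group, stay as it was? How tall is the barrier, and where does the final form sit against the start? The ring sets out as a chair and finishes as a twist-boat, and the chair is the one in which C2 on N7 is equatorial. The potential approximates ωB97M-V/def2-TZVPD. Now for the ring nitrogens, N4 first. In the chair the total of the bond angles around N4 is about 345°, at the saddle point 359°, in the twist-boat about 355°. The angle sum at N7 is about 340° in the chair, 338° at the saddle and about 340° in the twist-boat. The zero is the first minimum, with gas-phase electronic energy. Leaving the chair costs a barrier of 9.6 kcal/mol. A single starting conformer stands behind the barrier. Counted from the start, the final form is 5.4 kcal/mol higher, and the twist-boat sits behind a return barrier of 4.2 kcal/mol. This is the first leg of a ring inversion; the way on to the other chair was not computed.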